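From a synthetic chemist's seat, this is a plain imine with a phenyl group on nitrogen, and the interest lies in the groups around it. The reaction as drawn: `C/[C:8]([CH3:5])=[C:9](C)/[CH:6]=[N:2]/c1ccccc1>>C[C:8](=[CH2:5])/[C:9](C)=[CH:6]\[NH:2]c1ccccc1`. Start at the nitrogen. On the left of the arrow, N2 bears the phenyl group and a double bond to C6, and it carries no hydrogen. C6 holds one hydrogen and links on to C9. C9 bears a methyl group of its own and a double bond to C8. C8 bears two methyl groups, and the one that matters here is built on C5, which holds H5 among its three hydrogens. On the right of the arrow, the former H5 stands on N2, next to the phenyl group, and C5 has become a methylene end on C8, with the other methyl group still in place. C9 keeps its methyl group and C6 keeps its hydrogen.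

As drawn, from left to right, this step is a [1,5] sigmatropic shift of hydrogen from a methyl group, cis to the imine carbon and facing the lone pair of nitrogen, to the nitrogen of a 1-azadiene, giving a dienamine.

So the bond H5-C5 breaks and the new bond H5-N2 forms. Along the chain between them the drawing moves the double bonds: C5-C8 rises to a double bond, C8-C9 drops to a single bond, C9-C6 rises to a double bond, and C6-N2 drops to a single bond. What I want from the calculation is the cost of moving H5 across, and where the top of that climb lies.

The setting, unless another is named: electronic energy, B3LYP-D3(BJ)/def2-SVP, the gas phase, with a barrier measured from the minimum at the reactant end of the path. By bond order is meant the Wiberg bond order in the IAO basis.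

Take H5 on the way up, with an eye on its distances to N2 and to C5. At 27% of the stretch of the path in which the bonds change, the electronic energy at B3LYP-D3(BJ)/def2-SVP in the gas phase is 15.4 kcal/mol above the minimum at the reactant end of the path, with H5-N2 at 1.64 Å (bond order 0.14), H5-C5 at 1.14 Å (0.77).

Where does the transition state lie? The transition state comes at 46% of the stretch of the path in which the bonds change. How high is the climb to it? It comes out as a 23.6 kcal/mol barrier at B3LYP-D3(BJ)/def2-SVP in the gas phase, in electronic energy, above the minimum at the reactant end of the path. Beside that figure stands a 28.0 kcal/mol barrier at ωB97M-V/def2-TZVP//B3LYP-D3(BJ)/def2-SVP in the gas phase, in electronic energy, above the minimum at the reactant end of the path. How far have the changing bonds come at that point? Judged by how far the bond changes have come at the transition state, 51% on average (under 40% early, over 60% late), the transition state is central; the per cent of the stretch says where it lies on the way, which is another measure. The path has a single stage.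

On the other side of the top, look once more at H5, N2 and C5. At 96% of the stretch of the path in which the bonds change, the electronic energy at B3LYP-D3(BJ)/def2-SVP in the gas phase is 6.8 kcal/mol above the minimum at the reactant end of the path, with H5-N2 at 1.02 Å (bond order 0.82), H5-C5 at 1.91 Å (0.06). From the point at 96% of that stretch the energy has 6.8 kcal/mol yet to fall to the minimum at the product end of the path. The whole step carries a 0.0 kcal/mol reaction energy at B3LYP-D3(BJ)/def2-SVP in the gas phase, in electronic energy, between the minima at the two ends of the path.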